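How high is the barrier when one ring swings past another about the bond that joins them? Turn to the drawing of compound P, `c1c(c[c:2]([c:5](-[c:7]2[n:4](c(c3n(c(cc3C(CC)CC)C)[n:1]2)=O)C)[cH:6]1)[CH3:3])OC`. Its benzene ring, with a methoxy group on the far side, is bonded through C5 to C7 of a fused ring system that also holds a carbonyl group and a branched alkyl group. C5-C7 is the bond you watch. Of the four atoms beside the axis of compound P, C2 bears a methyl group, C6 bears a hydrogen, N4 bears a methyl group and N1 is bare. The energies and structures are those of OrbMol v2, a neural network potential.

Now take compound Q, `[cH:12]1[c:14]([c:11](ccc1Cl)C)-[n:9]1[c:10](c(n[n:8]1)C(Nc1ccc(SC#N)cc1)=O)[CH3:15]`. Here C14 of a benzene ring carrying chlorine is bonded to N9 of a triazole ring, and an amide group on the triazole leads out to another benzene ring with a thiocyanate group. Of the four atoms beside the axis of compound Q, C11 bears a methyl group, C12 bears a hydrogen, C10 bears a methyl group and N8 is bare.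

Last comes compound R, `c1[cH:17][c:22](-[n:18]2[c:16](c(c(C)[c:20]2[CH3:23])/C=C2\C(=O)C(C(=O)OCC)=C(N2)C)C)[c:19](C(F)(F)F)cc1`. N18 of a pyrrole ring is bonded to C22 of a benzene ring, and the pyrrole reaches out through a methine bridge to a ring holding a ketone and an ethyl ester. Next to the axis of compound R, C20 bears a methyl group, C16 bears a methyl group, C19 bears a trifluoromethyl group and C17 bears a hydrogen. Each shows a biaryl-type turn through the plane.

Follow the atoms through each turn, taking the molecules in the order you met them. Going through the plane brings C2 of compound P past N1 and C6 past N4. The twist of one ring against the other of compound P is about 65° in the starting form, 13° at the top of the barrier and about 65° in the final form. Where C2 of compound P passes N1, H3···N1 closes to 2.44 Å at the top of the barrier. Move on to the triazole and its benzene ring. At the top of the barrier C10 of compound Q faces C12 and N8 faces C11. At the top of the barrier the twist about N9-C14 of compound Q comes to 0°; it is about 70° in the starting form and about 70° in the final form. At the top of the barrier, where C10 of compound Q meets C12, H15···H12 is down to 2.02 Å. Finish with the pyrrole and the ring that carries the fluorines. At the top of the barrier C20 of compound R faces C17 and C16 faces C19. The twist of one ring against the other of compound R moves from about 85° through 15° at the top of the barrier to about 85°. Where C20 of compound R passes C17, the nearest approach is H23···H17 at 1.98 Å.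

How do the barriers rank? Gas-phase electronic energy is meant, measured from the starting form. The calculation shows a 13.5 kcal/mol barrier for compound P and a climb of 8.5 kcal/mol to the saddle point for compound Q. Beside them stands a climb of 37.4 kcal/mol to the saddle point for compound R. A single starting conformer stands behind each barrier. Now compare the two ends of each turn, beginning with the first molecule. End minus start of compound P is 0.0 kcal/mol, too little to call one the lower. From the lowest barrier to the highest the order is compound Q, compound P, compound R. Keep that order in mind as you read the remaining ends. The end minus the start of compound Q comes to 0.0 kcal/mol, and the two count as level. The molecules differ in more than the groups beside the axis. The end minus the start of compound R is 0.7 kcal/mol, too little to call one the lower. The potential was built to copy ωB97M-V/def2-TZVPD. Take one last look at the drawings, with the atoms beside each axis in view. One way over the top was computed per molecule, and more may exist.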